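In `Cl[C:7]#[C:1][CH2:6][O:4][CH:8]=[CH2:5]` a chlorine atom sits on C7, the alkyne carbon at the end of the triple bond remote from the methylene carbon C6. The ether oxygen O4 links C6 to the vinyl group, C8 and C5. In `c1coc([C:7]#[C:1][CH2:6][O:4][CH:8]=[CH2:5])c1` a 2-furyl group takes the place of the chlorine, and nothing else differs. The step, drawn here for the chloro member, is `Cl[C:7]#[C:1][CH2:6][O:4][CH:8]=[CH2:5]>>Cl[C:7]([CH2:5][CH:8]=[O:4])=[C:1]=[CH2:6]`. C5-C7 forms and O4-C6 breaks, and the reacting atoms form a ring of six atoms at the transition state. C8-O4 and C1-C6 rise to double bonds, C1-C7 drops to a double bond, C5-C8 drops to a single bond, and the product is an allene that carries an aldehyde side chain. The varied group therefore stands on an atom that gains a bond.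

The forecaster reasoned that the carbon-oxygen bond would break ahead of the new carbon-carbon bond. The propargyl fragment would then take on partial positive character, shared between C6 and C7. The forecaster argued that a group on C7 able to donate electron density and to conjugate with the new allene should stabilise the transition state. The forecaster judged that the 2-furyl ring would do both well and would keep its conjugation along the whole path. The chlorine atom was thought to offer less help, since it would pull electron density back through its bonds. The forecaster expected the 2-furyl member to have the lower barrier and guessed the size of the gap.

The setting, unless another is named: electronic energy, ωB97M-V/def2-TZVP//B3LYP-D3(BJ)/def2-SVP, the gas phase, with a barrier measured from the reactant at its lowest located minimum. The blind forecast that the 2-furyl member would have the lower barrier does not hold: the barrier in electronic energy above the reactant at its lowest located minimum at ωB97M-V/def2-TZVP//B3LYP-D3(BJ)/def2-SVP in the gas phase for the chloro member, 31.4 kcal/mol, is lower than that for the 2-furyl member, 32.6 kcal/mol. On the size of the gap, the blind forecast of 3.0 kcal/mol for the gap by which the 2-furyl member would lie below the other, both barriers taken in electronic energy above the reactant at its lowest located minimum at ωB97M-V/def2-TZVP//B3LYP-D3(BJ)/def2-SVP in the gas phase, came out 4.2 kcal/mol too large. Set as one difference between the two members, the barrier in electronic energy above the reactant at its lowest located minimum at ωB97M-V/def2-TZVP//B3LYP-D3(BJ)/def2-SVP in the gas phase of the 2-furyl member lies 1.2 kcal/mol above that of the chloro member.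

The two transition states come next, bond by bond. Bond orders are Wiberg bond orders in the IAO basis, at B3LYP-D3(BJ)/def2-SVP. The transition state is early in both members. The varied group stands on C7, and the bond that C7 gains is C5-C7. For this bond, the share of its change in bond order that C5-C7 has made at the transition state of the chloro member, 43%, is larger than that at the transition state of the 2-furyl member, 34%. Across the ring lies the bond that breaks, O4-C6. Here, the share of its change in bond order that O4-C6 has made at the transition state of the 2-furyl member, 46%, is larger than that at the transition state of the chloro member, 25%. Within the chloro member, at the transition state of the chloro member, O4-C6 is less advanced than C5-C7. The forecaster's guess that the breaking of the carbon-oxygen bond would run ahead does not hold for this member. Over both bonds, the mean share of their change in bond order that the two forming and breaking bonds have made at the transition state of the 2-furyl member, 40%, is larger than that at the transition state of the chloro member, 34%. As a measure of how evenly the two bonds change, the synchronicity at the transition state of the chloro member, 0.73, is smaller than that at the transition state of the 2-furyl member, 0.85. At the far end of the step, the reaction energy in electronic energy between the reactant and the product, each at its lowest located minimum at ωB97M-V/def2-TZVP//B3LYP-D3(BJ)/def2-SVP in the gas phase for the chloro member, -26.4 kcal/mol, is lower than that for the 2-furyl member, -22.2 kcal/mol. For comparison, the barrier in electronic energy above the reactant at its lowest located minimum at B3LYP-D3(BJ)/def2-SVP in the gas phase for the 2-furyl member, 28.3 kcal/mol, is higher than that for the chloro member, 27.2 kcal/mol.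

Does the progress of O4-C6 at the transition state go along with the barrier here?

In this pair the lower barrier in electronic energy above the reactant at its lowest located minimum at ωB97M-V/def2-TZVP//B3LYP-D3(BJ)/def2-SVP in the gas phase goes with the smaller share of its change in bond order that O4-C6 has made at the transition state.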